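First thought on seeing `c1c(ccc2ccccc21)OC(Oc1ccc(cc1)C[N:8](CCC[CH2:2][Br:3])CC(C)(C)C)=O>>c1c2cc(OC(=O)Oc3ccc(cc3)C[N+:8]3([CH2:2]CCC3)CC(C)(C)C)ccc2ccc1.[Br-:3]`: the lone pair on N8 should attack C2 from the back side and push out bromide. The drawing shows a displacement of bromide by an amine of the same chain, which closes a ring. Reading the drawing for myself: N8 carries a neopentyl group, a benzyl group and a chain of four carbons, and C2 is the chain's terminal carbon, bound to Br3. N8-C2 forms and C2-Br3 breaks. The organic product holds a five-membered ring with a positively charged nitrogen, and bromide is the other product.

For the barrier, the forecaster reasoned that a neutral molecule turning into an ion pair in the gas phase would have nothing to stabilise the growing charges. That should make the barrier high, with only the attraction between the ammonium centre and bromide as an offset. The forecaster thought the tether would keep the entropy cost small. It also expected a price from the short chain, which should prevent a perfectly linear arrangement of N8, C2 and Br3. The neopentyl and benzyl groups should add a penalty as nitrogen becomes four-coordinate. The forecaster judged that a tertiary alkyl amine would be a good nucleophile and bromide a good leaving group, and it concluded that these would hold the barrier in check. For the transition state, the forecaster expected C2-Br3 to be stretched clearly beyond its normal length. N8-C2 should be noticeably longer than its final length and should look well developed.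

The structures and energies are those of OrbMol v2, which is a neural network potential. Barriers count from the minimum at the start of the path, in gas-phase free energy (low modes treated after Grimme, 1 atm and 298 K).

For this ring closure the computation returns a barrier of 28.5 kcal/mol. The blind guess of 23.0 kcal/mol for the barrier was 5.5 kcal/mol too low. Overall this step carries a reaction energy of 4.1 kcal/mol, between the path's two minima, with the products together as an ion pair. A single initial conformer underlies the barrier.

How far have the two bonds come at the transition state? Bond orders are Wiberg values, from GFN2-xTB. The two changing bonds carry a bond order of 0.35 for N8-C2 at the saddle point and a bond order of 0.52 for C2-Br3.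

Now the lengths, beginning with the bond to bromine. The optimised structures give C2-Br3 at 1.95 Å at the start of the path and C2-Br3 at 2.54 Å at the saddle point. The guess of 2.50 Å for C2-Br3 ended up 0.04 Å too short. For the bond to nitrogen, the calculation gives N8-C2 at 2.02 Å at the saddle point and N8-C2 at 1.53 Å at the product end of the path. The blind forecast of 2.10 Å for N8-C2 at the transition state turned out 0.08 Å too long. The potential approximates ωB97M-V/def2-TZVPD. The uphill reaction energy belongs to the gas phase. A polar solvent stabilises the ammonium and bromide ions, and there such a ring closure runs downhill.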